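The structures of the step stand in `COC(=O)C[C@:5]1(c2ccccc2)[CH2:1][C:4](=O)[O:8]1>>COC(=O)C[C:5](c1ccccc1)=[CH2:1].O=[C:4]=[O:8]`. The step drawn here, read from left to right, is a loss of carbon dioxide from a beta-lactone ([2+2] cycloreversion to an alkene). C5 carries a phenyl group and a methylene group, and that methylene links it to a methyl ester group. The two remaining bonds of C5 go to C1 and to O8, and C5 is the sole stereocentre drawn in the reactant, with one configuration given. C1 is a methylene carbon with two hydrogens, bonded to C5 and to C4. C4 is the lactone carbonyl carbon: it bears an exocyclic oxygen through a double bond and is joined to O8 through a single bond. O8 is the ring oxygen, bonded to C4 and C5, and it closes a four-membered ring of C5, C1, C4 and O8. Two bonds break in the drawing, C1-C4 and C5-O8. C1-C5 rises to a double bond, and O8-C4 rises to a double bond. One product is an alkene: C1 is its terminal methylene, and C5 is its other alkene carbon, bearing the phenyl group and the methylene of the ester side chain, with no stereocentre left in the drawing. The other product is carbon dioxide, in which C4 holds O8 and the former carbonyl oxygen, each through a double bond. One level serves throughout, B3LYP-D3(BJ)/def2-SVP, and the energies are electronic; a solvent model enters by single points alone, on the geometries optimised in the gas phase; a barrier is counted from the reactant at its lowest located minimum. This step's barrier stands at 30.8 kcal/mol in the gas phase and at 27.7 kcal/mol in a conductor-like polarizable continuum model of toluene: the change of medium shifts the barrier by -3.1 kcal/mol. Across the 172 steps counted in this class, the same change of medium shifts the barrier by -2.1 kcal/mol in the median, and by -3.5 kcal/mol to -0.3 kcal/mol in eight of ten; this step belongs to those counted and lies within that span. Should a further step of the class come up, the estimate of the barrier in the conductor-like model of toluene is the value in the gas phase less 2.1 kcal/mol; the margin on that is 1.8 kcal/mol (so far does the span reach from its median); what the margin covers is the shift's spread among the counted steps, not a model's error; at 1.8 kcal/mol the margin is over half of the median's 2.1 kcal/mol: the rule says which way the barrier shifts rather than how far. On the present step 30.8 kcal/mol less 2.1 kcal/mol comes out at 28.7 kcal/mol; computed in the conductor-like model of toluene, the barrier is 27.7 kcal/mol; the two lie 1.0 kcal/mol apart, inside the margin; without the 2.1 kcal/mol of the rule the gap is 3.1 kcal/mol. With the geometries unchanged, a better level, ωB97M-V/def2-TZVP, gives this step a gas-phase barrier of 39.9 kcal/mol.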